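Which bonds have to be made and broken between the labelled atoms in `C[n:4]1[n:9][n:3][c:2](-c2ccc(-c3ccc(Br)cc3)cc2)[n:5]1>>C[N-:4][N+:5]#[C:2]c1ccc(-c2ccc(Br)cc2)cc1.[N:9]#[N:3]`?

As drawn, from left to right, this step is a loss of dinitrogen from a 2-substituted tetrazole to a nitrile imine.

C2-N3 and N4-N9 are the two bonds that break, one on each side of the pair N9 and N3, and no bond forms between atoms that are apart in the reactant. The reactant is a five-membered ring of four nitrogen atoms and one carbon atom, running N4, N9, N3, C2, N5 and back to N4. C2 bears the aryl group and N4 bears a methyl group, while N9, N3 and N5 carry no substituent. The aryl group is a biphenyl unit: a benzene ring attached to C2, a second benzene ring joined to it at the para position, and a bromine atom on that second ring, para to the link between the two rings. The drawing of the reactant shows no formal charge.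

N9 and N3, neighbours in the ring, make up the dinitrogen molecule, and N9-N3 is drawn there as a triple bond. The other product is an open chain of three atoms, N4, N5 and C2, with the methyl group at one end and the aryl group at the other. N4 is drawn with a formal negative charge and two bonds, one to the methyl carbon and one to N5. N5 is drawn with a formal positive charge, and C2-N5 is a triple bond in the drawing. C2 has two partners in this product, the aryl group and N5.

Every barrier is taken from the reactant at its lowest located minimum; one level serves throughout, B3LYP-D3(BJ)/def2-SVP, and the energies are electronic; a solvent model enters by single points alone, on the geometries optimised in the gas phase. This step's barrier stands at 47.3 kcal/mol in a conductor-like polarizable continuum model of acetonitrile and at 48.5 kcal/mol in the SMD (solvation model based on density) continuum model of acetonitrile: a change of +1.2 kcal/mol. Across the 274 steps counted in this class, the median shift of the barrier is +1.1 kcal/mol; eight of ten lie between +0.7 kcal/mol and +1.3 kcal/mol; this step belongs to those counted and lies within that span. Should a further step of the class come up, the estimate of the barrier in the SMD model of acetonitrile is the value in the conductor-like model of acetonitrile plus 1.1 kcal/mol, plus or minus 0.4 kcal/mol (so far does the span reach from its median); the margin is as wide as the shift scatters in the class and says nothing of a model's accuracy. With this step's own numbers the rule reads 47.3 kcal/mol plus 1.1 kcal/mol, or 48.4 kcal/mol; in the SMD model of acetonitrile the calculation finds 48.5 kcal/mol, so that 0.1 kcal/mol lies between the two, inside the margin; without the 1.1 kcal/mol of the rule the gap is 1.2 kcal/mol.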